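How far along its path does the saddle point of this step lie, and where does the step stand among the others of its class?

Read off the drawing `C[C:5]#[N+:4][CH2-:2].C[C:8]#[C:7]Cc1ccccc1>>C[C:5]1=[N:4][CH2:2][C:8](C)=[C:7]1Cc1ccccc1`, each of the four reacting carbons has its own surroundings. In the reactant `C[C:5]#[N+:4][CH2-:2]`, C5 bears a methyl group, and C2 is a methylene end with two hydrogens and N4 as its one heavy neighbour. In the other reactant, `C[C:8]#[C:7]Cc1ccccc1`, C8 bears a methyl group and C7 bears a benzyl group, whose methylene carbon joins C7 to a phenyl ring. Neither C7 nor C8 carries a hydrogen, and the phenyl ring sits next to C7, one carbon away.

As drawn, from left to right, this step is a 1,3-dipolar cycloaddition of a nitrile ylide to an alkyne.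

The ylide brings in the three atoms C5, N4 and C2. A triple bond joins C5 to N4 as drawn, N4 carries a formal positive charge and C2 a formal negative charge, and the molecule as a whole is neutral. The alkyne brings in C7 and C8, with a substituent on each of the two. Two bonds form, C5-C7 and C2-C8, and no bond breaks as drawn. The carbon with the benzyl group thus binds to the ylide carbon with the methyl group, and the carbon with the methyl group binds to the methylene end. No hydrogen moves from one atom to another.

The product `C[C:5]1=[N:4][CH2:2][C:8](C)=[C:7]1Cc1ccccc1` holds a five-membered ring. Going round it, one passes C5, N4, C2, C8 and C7, and then comes back to C5. A double bond joins C5 to N4 in the product, and a single bond joins N4 to C2. C7-C8, a triple bond in the alkyne, is drawn as a double bond in the product. N4 and C2 carry no formal charge there. The methyl groups remain on C5 and C8, the benzyl group remains on C7, and C2 keeps its two hydrogens, so the new ring carries three substituents and the phenyl ring is no member of it.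

A bond's progress is the share made of its change in Wiberg bond order from end to end of the path; the energies, electronic, in the gas phase, at B3LYP-D3(BJ)/def2-SVP, count from the complex of the two partners.

The barrier comes to 13.1 kcal/mol, the reaction energy to -85.4 kcal/mol.

The saddle point has C5-C7 at 2.45 Å (bond order 0.20) and C2-C8 at 2.48 Å (bond order 0.21).

The 207 steps of its class, computed alike, have a median of 19% for how far the two forming bonds have come at the saddle point, and eight of ten lie between 16% and 20%; here it is 20% on the mean: this step lies at the upper edge of that span, within a point of its end.

Halved at the median of their reaction energies, -86.8 kcal/mol, these steps show a median of 18% at the saddle points of the more downhill half and of 19% in the other half: within a point of each other: in this class the two halves do not part; this step is of the less downhill half.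

Three classes computed alike, in the order of their median reaction energies, each with that median and with the median of how far the bonds have come at its saddle points: this step's class, 207 steps: -86.8 kcal/mol, 19%; a 1,3-dipolar cycloaddition of a diazo compound to an imine, 66 steps: -14.9 kcal/mol, 37%; a 1,3-borotropic shift of an allylboron compound, 155 steps: +4.5 kcal/mol, 54%.

Eight of ten or more of the steps of this step's class keep within 3 points of its median; allow for as much on a next step of the class.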